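How do I think through this step, from the drawing to its barrier: `CC(=O)[CH:9]=[N+:7]=[N-:6].CC[C:1](C)=[S:4]>>CC[C@:1]1(C)[N:6]=[N:7][C@@H:9](C(C)=O)[S:4]1`?

Begin with the bonds that have to change. Two bonds form, C9-S4 and N6-C1. C9-N7 drops to a single bond, and S4-C1 drops to a single bond. Every pair of atoms joined at the start stays joined in the product. The step drawn here, read from left to right, is a 1,3-dipolar cycloaddition of a diazo compound to a thiocarbonyl group. Partner A is `CC(=O)[CH:9]=[N+:7]=[N-:6]`, which bears N6, N7 and C9, and partner B is `CC[C:1](C)=[S:4]`, which bears C1 and S4.

Now look at what sits around the reacting atoms. C9 carries one hydrogen and a carbonyl group with a methyl on it. C1 carries a methyl and an ethyl group, and S4 is bound to C1 alone. N6 is the terminal atom of the diazo chain, N7 its middle atom, and C9 stands at the other end. Follow the atoms round: C1 joins N6, N6 joins N7, N7 joins C9, C9 joins S4, and S4 stays on C1, so a ring closes. The product holds a ring of five atoms, with the two nitrogens joined to each other.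

That leaves three open questions. Do the two new bonds grow at one pace, or does one run ahead of the other? Where between the two ends does the saddle point lie? Which partner gives up electrons on the way there?

Take the geometry of the saddle point. The optimised structure has lengths of 2.45 Å for C9-S4 and 2.12 Å for N6-C1 at the transition state. For comparison, the product has a C9-S4 distance of 1.84 Å at the product end of the path and an N6-C1 distance of 1.48 Å.

For the bonding itself, the charges are IAO charges and the bond orders are of Wiberg's kind, in the IAO basis, at B3LYP-D3(BJ)/def2-SVP. The bond order of C9-S4 at the transition state, 0.34, and that of N6-C1, 0.37, are about the same. How far has each travelled from its start? C9-S4 has made 36% of its change in bond order at the transition state, and N6-C1 has made 38% of its change in bond order. The remaining ring bonds show a C9-N7 bond order of 1.29, an S4-C1 bond order of 1.45 and an N7-N6 bond order of 2.25. Does one new bond run ahead along the path? Along the path N6-C1 and C9-S4 change together. The path runs in one stage, and the transition state is early.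

Which partner gives electrons? Partner A has given up 0.10 e of charge at the transition state, and partner B has taken up 0.10 e of charge at the transition state. C9 shows a charge of -0.28 e on C9 at the reactant end of the path and a charge of -0.16 e on C9 at the transition state.

That brings us to the energy. Energies are given in enthalpy at ωB97M-V/def2-TZVP//B3LYP-D3(BJ)/def2-SVP in the gas phase, unless something else is named, and a barrier is counted from the separated molecules. How high is the climb? The calculation gives a barrier of 11.3 kcal/mol in enthalpy above the separated molecules at ωB97M-V/def2-TZVP//B3LYP-D3(BJ)/def2-SVP in the gas phase. What does bending each partner into shape cost? The electronic distortion energy of partner B at B3LYP-D3(BJ)/def2-SVP in the gas phase, 7.4 kcal/mol, is smaller than that of partner A, 19.5 kcal/mol. Contact between the bent partners brings an electronic interaction energy of -21.1 kcal/mol between the two distorted partners at the transition state at B3LYP-D3(BJ)/def2-SVP in the gas phase.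

Where does the step end? It closes with a reaction energy in enthalpy between the separate, relaxed molecules of the two sides at ωB97M-V/def2-TZVP//B3LYP-D3(BJ)/def2-SVP in the gas phase that comes to -23.6 kcal/mol.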